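The question is which bonds change in `N#C[C:6]1(C#N)[CH2:9][N:7]1c1ccc(-c2cccc(Cl)c2)cc1>>N#C[C-:6](C#N)[N+:7](c1ccc(-c2cccc(Cl)c2)cc1)=[CH2:9]`, how far they have come at the transition state, and how high the barrier is.

C6-C9 has to break, and no new bond forms as drawn. N7-C9 rises to a double bond. The reactant holds a three-membered ring. Its members are C6, C9 and N7. C6 carries two cyano groups, C9 is a methylene end, and N7 carries a phenyl ring that bears a chlorophenyl group. In the product, C6 has a formal negative charge and N7 a formal positive charge. As drawn, from left to right, this step is a ring opening of an aziridine to an azomethine ylide.

How far has C6-C9 stretched at the transition state, how far has its bond order moved toward the product, and has N7-C9 picked up double-bond character there? By bond order is meant the Wiberg bond order in the IAO basis, by charge the IAO charge, at B3LYP-D3(BJ)/def2-SVP. The optimised structures have C6-C9 at 1.52 Å at the reactant end of the path and C6-C9 at 2.00 Å at the transition state. The same geometry carries a C6-C9 bond order of 0.51 beside an N7-C9 bond order of 1.23. C6-C9 has covered 58% of the way to its product bond order. The saddle point is central, and the path runs in one stage.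

Which of the two carbons takes up charge on the way to the saddle point? For the carbon with the cyano groups, the calculation has C6 with a charge of 0.05 e at the reactant end of the path and C6 with a charge of -0.04 e at the transition state. For the methylene end, the matching pair is C9 with a charge of -0.12 e at the reactant end of the path and C9 with a charge of -0.10 e at the transition state.

How high is the barrier, and where does the step end? The level is B3LYP-D3(BJ)/def2-TZVP//B3LYP-D3(BJ)/def2-SVP in the gas phase and the energies are given in electronic energy, unless something else is named; a barrier is counted from the minimum at the reactant end of the path. The climb comes out as a 25.0 kcal/mol barrier in electronic energy above the minimum at the reactant end of the path at B3LYP-D3(BJ)/def2-TZVP//B3LYP-D3(BJ)/def2-SVP in the gas phase. The step ends with a -2.2 kcal/mol reaction energy in electronic energy between the minima at the two ends of the path at B3LYP-D3(BJ)/def2-TZVP//B3LYP-D3(BJ)/def2-SVP in the gas phase. With the geometries unchanged, a better level, ωB97M-V/def2-TZVP, gives this step a barrier of 32.5 kcal/mol and a reaction energy of +6.7 kcal/mol. In electronic energy the step is therefore uphill, not downhill.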